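`C[C:4]1=[C:2](c2cccnc2)[CH2:6][C:7](=[O:8])[CH2:5]1>>C[C:4]([C:2](c1cccnc1)=[CH2:6])=[CH2:5].[C-:7]#[O+:8]`

`C[C:4]1=[C:2](c2ncco2)[CH2:6][C:7](=[O:8])[CH2:5]1>>C[C:4]([C:2](c1ncco1)=[CH2:6])=[CH2:5].[C-:7]#[O+:8]`

The pair shown is made of two reactions of a single class: from left to right as drawn, a cheletropic loss of carbon monoxide from a cyclic ketone to a diene each time.

The 3-pyridyl member and the oxazol-2-yl member share one skeleton and one set of bond changes. Each left-hand side is a single molecule, a five-membered cyclic ketone. Its ring runs C4, C2, C6, C7, C5 and back to C4, with a double bond between C4 and C2, a methyl group on C4 and the carbonyl oxygen O8 on C7. Each right-hand side holds two molecules: an open-chain diene with C5 and C6 as its methylene ends, and carbon monoxide, made of C7 and O8. C6-C7 and C5-C7 break, and the ring is gone. C2-C6 and C4-C5 each rise to a double bond. C2-C4 drops to a single bond. C7-O8 rises to a triple bond. The one group that is changed stands on C2. In the 3-pyridyl member it is a six-membered aromatic ring with one nitrogen, two bonds from the attachment carbon; in the oxazol-2-yl member it is a five-membered ring bound through the carbon that carries both its nitrogen and its oxygen. On the left-hand side this group sits on the ring atom C2, and on the right-hand side on the same atom, an inner carbon of the diene. C2 is itself an atom whose bonds change, and it is the neighbour of C6, which loses its bond to C7.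

Right-hand side less left-hand side, taken between the separate, relaxed molecules of the two sides: that is either member's reaction energy; a difference of 1.0 kcal/mol or less is too close to call; above that, the lower reaction energy is the more negative or less positive one; the level B3LYP-D3(BJ)/def2-SVP and the gas phase are common to the four reaction energies; the same structures, optimised at B3LYP-D3(BJ)/def2-SVP, are used for both kinds of energy, and the harmonic frequencies come from that level; in the free energies the temperature is 298.15 K and each molecule is an ideal gas at 1 atm; both reactions split one molecule into two; the entropy gained with the new free motion enters only the free energy, with a minus sign.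

For the reaction energy in electronic energy the calculation returns 32.7 kcal/mol for the 3-pyridyl member and 35.8 kcal/mol for the oxazol-2-yl member: the 3-pyridyl member is lower in reaction energy by 3.1 kcal/mol.

In free energy, 18.4 kcal/mol is computed as the reaction energy of the 3-pyridyl member, 21.3 kcal/mol as that of the oxazol-2-yl member; the difference comes to 2.9 kcal/mol, and the lower value belongs to the 3-pyridyl member.

Run the oxazol-2-yl member's reaction forwards and the 3-pyridyl member's backwards, on paper: the energy of that exchange is the oxazol-2-yl member's reaction energy less the 3-pyridyl member's.

Between electronic energy and free energy the shifts in reaction energy are -14.3 kcal/mol for the 3-pyridyl member, -14.5 kcal/mol for the oxazol-2-yl member: the difference goes from +3.1 kcal/mol to +2.9 kcal/mol, a change of 0.2 kcal/mol.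

From 264 reactions of this class 320 pairs were formed and counted: a reaction energy shifts by 14.8 kcal/mol in the median, a difference by 0.3 kcal/mol (sizes only); eight in ten differences change by 0.7 kcal/mol at most; for the 192 pairs that can be ranked in electronic energy, the ranking in free energy is the same in 163, reversed in none and too close to call in 29; this pair is part of that count.

Looking ahead to the next pair of this class, no correction is applied: the difference in electronic energy is taken over in free energy, and eight times out of ten that misses by 0.7 kcal/mol or less; the lower member stays the lower in 163 of 192 pairs that can be ranked; the 0.3 kcal/mol of a difference compares with 14.8 kcal/mol for a reaction energy on its own: at least double; agreement between the two settings is counted; the accuracy of the harmonic treatment is a separate matter.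

This pair's own difference changes by 0.2 kcal/mol between the two settings, within the rule's 0.7 kcal/mol; the ranking is the same both times: the 3-pyridyl member lies lower in electronic energy and in free energy.

How often such an estimate holds was counted on some computed cases of the class; for further cases it may hold less often.

For steps of this kind the more reliable ωB97M-V/def2-TZVP puts the electronic reaction energy about 5 kcal/mol lower than B3LYP-D3(BJ)/def2-SVP does.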